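I start with what is drawn. The reactant is `CN(C)[C:8](=[CH2:1])[O:4][CH2:3]/[CH:5]=[CH:7]/OC(F)(F)F`. C8 carries a dimethylamino group, the terminal methylene C1 by a double bond, and the oxygen O4. O4 is bonded to the methylene C3. C3 is bonded to C5, and C5 is double-bonded to C7. C7 carries a trifluoromethoxy group. I count the chain: C1, C8, O4, C3, C5, C7. Six atoms, with a double bond at each end.

Now the product, `CN(C)[C:8]([CH2:1][C@H:7](OC(F)(F)F)[CH:5]=[CH2:3])=[O:4]`. C1 is joined to C7 here. O4 is no longer joined to C3. I write the changes down one by one. C1-C7 forms. O4-C3 breaks. C8-O4 rises to a double bond, and that makes the amide carbonyl. C3-C5 rises to a double bond, and that makes the terminal vinyl group. C1-C8 drops to a single bond. C5-C7 drops to a single bond. C7 becomes a stereocentre, still bearing the trifluoromethoxy group. At the transition state the reacting atoms form a ring of six atoms, and its shape is a boat.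

What do I want to know? Where do C1 and C7 stand near the start of the stretch? Where on the path does the transition state lie? How high is it? Do the six bonds change in one go or in separate phases? What is left of O4-C3 near the end?

I need conventions before any number. For the bonds, charges are IAO charges and bond orders are Wiberg bond orders in the IAO basis. For the energies, the level is B3LYP-D3(BJ)/def2-SVP in the gas phase and the energies are given in electronic energy, unless something else is named; a barrier is counted from the minimum at the reactant end of the path.

I walk from the reactant end. I look at the gap between the two carbon termini and at the carbon-oxygen bond of the allyl ether. The calculation finds that at 1% of the stretch of the path in which the bonds change the electronic energy at B3LYP-D3(BJ)/def2-SVP in the gas phase is 10.5 kcal/mol above the minimum at the reactant end of the path, with C1-C7 at 2.71 Å (bond order 0.05), O4-C3 at 1.48 Å (0.87).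

Next I look for the top. On that question, the transition state lies at 38% of the stretch of the path in which the bonds change. In terms of bond progress, judged by how far the bond changes have come, the transition state is early. The height of the saddle point comes out as a 20.7 kcal/mol barrier in electronic energy above the minimum at the reactant end of the path at B3LYP-D3(BJ)/def2-SVP in the gas phase. A single-point energy on the same geometry gives a 26.7 kcal/mol barrier in electronic energy above the minimum at the reactant end of the path at ωB97M-V/def2-TZVP//B3LYP-D3(BJ)/def2-SVP in the gas phase.

Then the course of the bond changes. As for the shape, along the path the bonds change in one stage. For the new carbon-carbon bond, C1-C7 reaches half of its change at 51% of the stretch of the path in which the bonds change. For the carbon-oxygen bond of the ether, O4-C3 reaches half of its change at 39% of that stretch.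

I go on to the product end. There I look again at the same two contacts, and at where the energy stands relative to the start. In the computed path, at 99% of the stretch of the path in which the bonds change the electronic energy at B3LYP-D3(BJ)/def2-SVP in the gas phase is 11.6 kcal/mol below the minimum at the reactant end of the path, with C1-C7 at 1.65 Å (bond order 0.92), O4-C3 at 2.39 Å (0.04).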